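Around the reacting atoms of `CS[C:1](=[S:7])[O:3][c:9]1ccc(C(F)F)cc1>>CS[C:1]([S:7][c:9]1ccc(C(F)F)cc1)=[O:3]`, the drawing places a methylthio group on C1, the doubly bonded sulfur S7 beside it, and O3 as the single-bonded link from C1 to C9. The step drawn here, read from left to right, is a 1,3 shift of an aryl group from oxygen to sulfur in O-aryl thiono compounds. In the reactant, C1 has no hydrogen and no carbon neighbour: its three partners are all heteroatoms, two of them sulfur and one oxygen. C9 is a carbon of a benzene ring, and both ring positions next to it carry hydrogen. The ring holds one further substituent, a difluoromethyl group, para to C9. The product is an isomer of the reactant, and neither side carries a formal charge. On the product side, C9-S7 is a new bond, and C9-O3 is lost. O3 has C1 as its sole partner, and O3-C1 rises to a double bond, making C1 a carbonyl carbon. C1-S7 drops to a single bond. S7 now bridges C1 and the ring, and the carbonyl carbon is flanked by two sulfur atoms, S7 and that of the methylthio group. Each reaction energy is taken between the reactant and the product, each at its lowest located minimum; all energies are electronic energies in the gas phase; both levels are run on one set of geometries, from B3LYP-D3(BJ)/def2-SVP. From B3LYP-D3(BJ)/def2-SVP to ωB97M-V/def2-TZVP this step's reaction energy goes from -13.8 kcal/mol to -14.6 kcal/mol: the reaction energy shifts by -0.8 kcal/mol. For this class (253 counted steps), the shift has a median of -1.4 kcal/mol, eight of ten from -1.9 kcal/mol to -1.0 kcal/mol; among those counted, this step lies over that span. For a further step in this class, the estimate of the reaction energy at ωB97M-V/def2-TZVP is the value at B3LYP-D3(BJ)/def2-SVP less 1.4 kcal/mol, usually to within 0.5 kcal/mol, that span's farthest reach from its median; what the margin covers is the shift's spread among the counted steps, not the error of either level. On this step: -13.8 kcal/mol less 1.4 kcal/mol gives -15.2 kcal/mol; the calculation at ωB97M-V/def2-TZVP has -14.6 kcal/mol, a gap of 0.6 kcal/mol, outside the margin; the rule aside, 0.8 kcal/mol separates the value at B3LYP-D3(BJ)/def2-SVP from the value at ωB97M-V/def2-TZVP.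

How often such an estimate holds was counted on some computed cases of the class; for further cases it may hold less often.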